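`C=[N:7][CH2:3][O:8][CH:4]=O`

C4-N7 has to form in `C=[N:7][CH2:3][O:8][CH:4]=O>>[O:8]=[CH2:3].C=[N:7][CH:4]=O`. C4-O8 has to break, and C3-N7 has to break. A carbon-nitrogen bond forms, a carbon-nitrogen bond breaks, a carbon-oxygen bond breaks and a carbon-oxygen single bond becomes a double bond: this pattern the step shares with the other members of its class, steps that start from one molecule, all from two public data sets, all recomputed alike. The sorting looks at the changing bonds and at which of them share an atom, at nothing beyond in the molecule; the members hold up to 10 non-hydrogen atoms.

What is the one molecule at the start? It is `C=[N:7][CH2:3][O:8][CH:4]=O`, a formate ester whose single-bonded oxygen O8 is joined to the methylene carbon C3. C3 bears two hydrogens and links O8 to the imine nitrogen N7, which carries a terminal methylene group by a double bond.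

Where do the reacting atoms stand in it? C4 is the formyl carbon: it bears one hydrogen and a carbonyl oxygen, and its single bond goes to O8. The atoms C4, O8, C3 and N7 lie in an open chain, with C4 at one end and N7 at the other. At the saddle point these reacting atoms form a ring of four atoms.

What comes out? Two molecules do. C3-O8 rises to a double bond, which gives `[CH2:3]=[O:8]`, formaldehyde, with C3 still bearing its two hydrogens. The other product is `C=[N:7][CH:4]=O`: through the new bond C4-N7 the formyl group now stands on the nitrogen.

Counted from the minimum at the reactant end of the path: electronic energies, gas phase, geometries from B3LYP-D3(BJ)/def2-SVP throughout.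

The barrier of this step: 42.1 kcal/mol at B3LYP-D3(BJ)/def2-SVP; 43.5 kcal/mol at ωB97M-V/def2-TZVP; the move, +1.4 kcal/mol. The class's own record, 128 steps computed alike: a median move of +1.0 kcal/mol, eight of ten from -1.4 kcal/mol to +4.9 kcal/mol: this step lies inside that span. Here the allowance outweighs the class's median move, +1.0 kcal/mol; what carries over to a next step computed alike is the barrier at B3LYP-D3(BJ)/def2-SVP plus the class's median, with an allowance of 3.9 kcal/mol, as an estimate of the barrier at ωB97M-V/def2-TZVP: the sum lay that near in eight of ten or more of the steps counted. This step itself: 42.1 kcal/mol at B3LYP-D3(BJ)/def2-SVP against 43.5 kcal/mol at ωB97M-V/def2-TZVP, 1.4 kcal/mol apart; with the median added 43.1 kcal/mol, 0.4 kcal/mol apart: within the allowance. This step belongs to the 128 steps counted.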